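Student: How high is the barrier of this step, and what can I allow for on a next step of its class?

Tutor: Start from the drawing, `C/[N:1]=[CH:3]/[CH-:5][N+:8]#[C:2]c1ccc(Cl)cc1>>C[n:1]1[cH:3][cH:5][n:8][c:2]1-c1ccc(Cl)cc1`. The step drawn here, read from left to right, is a ring closure of a C-imidoyl nitrile ylide to an imidazole. At one end of the open chain, C2 carries a para-chlorophenyl group and a triple bond to N8, which has a formal positive charge. N8 is bonded to C5, a carbon with one hydrogen and a formal negative charge. C5 is joined to C3, also a carbon with one hydrogen, and C3 has a double bond to N1. At the other end of the chain, N1 carries a methyl group. The one new bond is C2-N1, between the two chain ends, and it closes a five-membered ring. N1 now bears the methyl group inside that ring, and C2 stands between the two ring nitrogens with the chlorophenyl group on it. C3-N1 drops to a single bond, and C5-C3 rises to a double bond. C2-N8, a triple bond in the reactant, is a double bond in the product. The formal charges on N8 and C5 are gone.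

Gas phase, electronic energies, barriers from the reactant at its lowest located minimum; the geometries come from B3LYP-D3(BJ)/def2-SVP. At M06-2X/def2-TZVP this step's barrier is 2.2 kcal/mol, at ωB97M-V/def2-TZVP 2.7 kcal/mol: a move by +0.5 kcal/mol. Computed alike, 77 steps of its class show a median move of -1.3 kcal/mol; between -1.8 kcal/mol and +0.8 kcal/mol fall eight of ten moves: this step lies inside that span. The steps scatter around the class's median move, -1.3 kcal/mol, by more than its size, so mind the allowance first; the ωB97M-V/def2-TZVP barrier of a next step computed alike is estimated from its M06-2X/def2-TZVP barrier by adding the class's median, and 2.1 kcal/mol is the allowance: eight of ten or more of the steps counted came within the allowance. If nothing is added, this step's barrier at M06-2X/def2-TZVP is 0.5 kcal/mol off the one at ωB97M-V/def2-TZVP; counting the median in, the sum is 0.9 kcal/mol, the distance 1.8 kcal/mol: within the allowance; on this step the median added makes the miss larger, not smaller. This step is itself among the 77 steps counted.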